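`[N-:7]=[N+:4]=[O:6].N#CC[C:3]1=[CH:8]CCCC1`

Both reactions use the same small partner, `[N-:7]=[N+:4]=[O:6]`, and the same six-membered carbon ring with one double bond, between C3 and C8. In both, two bonds form in the same step: O6-C3 and N7-C8. C3-C8 drops to a single bond, and O6-N4 drops to a single bond as well. The product carries a new five-membered ring, fused to the old six-membered one.

The cyanomethyl reaction as drawn is `[N-:7]=[N+:4]=[O:6].N#CC[C:3]1=[CH:8]CCCC1>>N#CC[C@@:3]12CCCC[C@@H:8]1[N:7]=[N:4][O:6]2`. The cyclobutyl reaction as drawn is `[N-:7]=[N+:4]=[O:6].C1CC([C:3]2=[CH:8]CCCC2)C1>>C1CC([C@@:3]23CCCC[C@@H:8]2[N:7]=[N:4][O:6]3)C1`.

The one change is the group on C3. In the first reaction it is a methylene carrying a cyano group. In the second it is a four-membered carbon ring, attached through one of its ring carbons. This group stands directly on an atom that gains a bond: C3 is the carbon end of the new O6-C3. C8, the other end of the double bond, sits next to that position and takes up N7.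

A chemist swapping one group for the other at this spot has some plain questions. How high is the barrier with each group? What happens at the carbon carrying the group, and what happens at its neighbour? Where does each reaction end?

Before any energy comes in, one convention: unless the sentence names something else, read every energy as electronic energy at ωB97M-V/def2-TZVP on geometries from B3LYP-D3(BJ)/def2-SVP in the gas phase and every barrier as measured from the separated molecules. Now the barrier. In the calculation, from the cyanomethyl member to the cyclobutyl member the barrier in electronic energy above the separated molecules at ωB97M-V/def2-TZVP//B3LYP-D3(BJ)/def2-SVP in the gas phase goes down by 1.7 kcal/mol, from 30.2 kcal/mol to 28.5 kcal/mol.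

Next, the transition state of each member. The bond to ask about to begin with is O6-C3, on the carbon that carries the changed group, and then N7-C8. How far have these two bonds come in each member? What charge sits on each of the four atoms that join up? How evenly do the bonds change? For these, charges are IAO charges and bond orders are Wiberg bond orders in the IAO basis, at B3LYP-D3(BJ)/def2-SVP. Set side by side, the two members are about the same in the mean share of their change in bond order that the two forming bonds have made, the charge on O6, the charge on N7, the charge on C3, the charge on C8 and the synchronicity, all at the transition state.

That leaves the end of the step, the ring products `N#CC[C@@]12CCCC[C@@H]1N=NO2` and `C1CC([C@@]23CCCC[C@@H]2N=NO3)C1`. For this pair, the reaction energy in electronic energy between the separate, relaxed molecules of the two sides at ωB97M-V/def2-TZVP//B3LYP-D3(BJ)/def2-SVP in the gas phase for the cyclobutyl member, -14.9 kcal/mol, is lower than that for the cyanomethyl member, -13.2 kcal/mol.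

A last look at the two barriers, this time with the energies from the geometry calculation itself. There, the barrier in electronic energy above the separated molecules at B3LYP-D3(BJ)/def2-SVP in the gas phase for the cyclobutyl member, 22.8 kcal/mol, is lower than that for the cyanomethyl member, 24.7 kcal/mol.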